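Study notes, this one step. Start with what is on the page: `C/[C:9](=[N:4]/O)[CH2:1][O:3][CH3:5]`. C9 carries a methyl group and a double bond to N4, and N4 bears a hydroxyl group. The other neighbour of C9 is the methylene carbon C1. C1 is bonded to the ether oxygen O3, and O3 carries C5, the carbon of the methoxy group. One of the hydrogens on C5 is named H5.

The whole reaction as drawn: `C/[C:9](=[N:4]/O)[CH2:1][O:3][CH3:5]>>[O:3]=[CH2:5].C[C:9]([NH:4]O)=[CH2:1]`. Reading left to right, N4-H5 forms, C5-H5 breaks and O3-C1 breaks. C5-O3 rises to a double bond, C1-C9 rises to a double bond, and C9-N4 drops to a single bond. The reacting atoms H5, C5, O3, C1, C9 and N4 form a ring of six atoms at the transition state. Two species stand on the right: `[CH2:5]=[O:3]`, holding C5 and O3, and `[CH2:1]=[C:9](C)[NH:4]O`, holding C1, C9 and N4. In the second one, N4 carries both its hydroxyl group and the former H5.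

Now what one would expect from these structures alone, the forecaster's reasoning and nothing more. The forecaster reasoned that a hydrogen moving to a heteroatom while a heavy-atom bond breaks in one cyclic transition state would demand a high barrier. The product with both groups on nitrogen should be considerably less stable than the reactant. That cost should push the barrier higher still. The forecaster expected a late transition state because the products should lie well above the reactant. The light hydrogen should move toward N4 first. The forecaster pictured O3-C1 lengthening mostly after the hydrogen had largely crossed. The forecaster concluded that the path would have one transition state and no intermediate, and that it would run in a single stage.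

Now the path itself, from the reactant end onward. Energies are given in electronic energy at B3LYP-D3(BJ)/def2-SVP in the gas phase, unless something else is named, and a barrier is counted from the minimum at the reactant end of the path. The charges are IAO charges and the bond orders are of Wiberg's kind, in the IAO basis. The three bonds to keep an eye on are N4-H5, C5-H5 and O3-C1. H5 passes from C5 to N4, and O3-C1 is the one heavy-atom bond on the list that breaks. How do those three stand on the climb? At 23% of the stretch of the path in which the bonds change the electronic energy at B3LYP-D3(BJ)/def2-SVP in the gas phase is 35.1 kcal/mol above the minimum at the reactant end of the path, with N4-H5 at 1.82 Å (bond order 0.06), C5-H5 at 1.10 Å (0.88), O3-C1 at 1.76 Å (0.78).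

Next stop is the top. Where along the stretch does the saddle point lie? The transition state comes at 62% of the stretch of the path in which the bonds change. The blind forecast that the transition state would be late does not hold: judged by how far the bond changes have come, the transition state is central. For the pair at H5, at the transition state, C5-H5 and N4-H5 are about equally far along.

How much does it cost to get there? The calculation gives a 57.3 kcal/mol barrier in electronic energy above the minimum at the reactant end of the path at B3LYP-D3(BJ)/def2-SVP in the gas phase. Right beside it stands a 64.3 kcal/mol barrier in electronic energy above the minimum at the reactant end of the path at ωB97M-V/def2-TZVP//B3LYP-D3(BJ)/def2-SVP in the gas phase. On the height of the step, the blind forecast of 47.0 kcal/mol for the barrier in electronic energy above the minimum at the reactant end of the path at B3LYP-D3(BJ)/def2-SVP in the gas phase lies 10.3 kcal/mol under the calculated value.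

Do the bonds change together or one after the other? Each bond's halfway mark is the place to look. N4-H5 reaches half of its change at 62% of the stretch of the path in which the bonds change; C5-H5 reaches half of its change at 62% of that stretch; O3-C1 reaches half of its change at 55% of that stretch. Turning to the sequence, the blind forecast that N4-H5 would change before O3-C1 along the path has the numbers leaning against it: they put O3-C1 ahead, though not by enough on every measure for a firm call. Then the overall shape of the path: the forecast that the path would run in one stage holds: along the path the bonds change in one stage.

Now the same three bonds at the saddle point. At 62% of the stretch of the path in which the bonds change the electronic energy at B3LYP-D3(BJ)/def2-SVP in the gas phase is 57.3 kcal/mol above the minimum at the reactant end of the path, with N4-H5 at 1.34 Å (bond order 0.43), C5-H5 at 1.35 Å (0.46), O3-C1 at 2.03 Å (0.37). At 62% of that stretch the path is not yet at its end: the energy there lies 42.2 kcal/mol above the minimum at the product end of the path. The step has a reaction energy in electronic energy between the minima at the two ends of the path at B3LYP-D3(BJ)/def2-SVP in the gas phase that comes to 15.1 kcal/mol.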